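Question: which bonds change in the step `C#[CH:7].C[C:3](C)=[CH:8]N>>C#[C:7][CH:8](N)[CH:3](C)C`, and how high is its barrier in two kinds of calculation?

Two methyl groups sit on C3, and an amino group and one hydrogen sit on C8; these two carbons are the ends of the double bond of the enamine `CC(C)=CN`. The other partner is ethyne, `C#[CH:7]`, whose carbon C7 carries H7 and a triple bond to the other carbon, which has a hydrogen of its own. The steps classed with this one are steps that start from two molecules, taken from a public data set and computed anew; they share one pattern of bonds with it: a carbon-carbon bond forms, a carbon-hydrogen bond forms, a carbon-hydrogen bond breaks and a carbon-carbon double bond becomes a single bond. Of a structure only the changing bonds, and which of them have an atom in common, decide on membership; 10 non-hydrogen atoms is the largest member's size.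

Two bonds form and one breaks as the two molecules join. The hydrogen H7 passes from C7 to C3: C7-H7 breaks and C3-H7 forms. The ethyne carbon C7 joins the amine-bearing carbon, and C8-C7 forms. C3-C8 drops to a single bond. At the saddle point the reacting atoms C3, C8, C7 and H7 form a ring of four atoms. In the product `C#[C:7][CH:8](N)[CH:3](C)C`, C8 bears the amino group, its hydrogen, C3 and the ethynyl group, attached through C7, and C3 bears the former H7 beside its two methyl groups.

Both barriers are electronic energies in the gas phase, counted from the separated molecules, on geometries from B3LYP-D3(BJ)/def2-SVP. At M06-2X/def2-TZVP this step's barrier is 54.5 kcal/mol, at ωB97M-V/def2-TZVP 52.0 kcal/mol: a move by -2.5 kcal/mol. For that change the class's median is -0.3 kcal/mol over 86 steps computed alike; eight of ten lie between -1.8 kcal/mol and +0.8 kcal/mol; this step lies under the lower end of that span. The class's median move is small, -0.3 kcal/mol, so it is the allowance that counts; for a next step of this class computed alike, add the class's median to its barrier at M06-2X/def2-TZVP and allow 1.5 kcal/mol either way for the barrier at ωB97M-V/def2-TZVP: of the steps counted, eight of ten or more bear that out. This step's own barriers, 54.5 kcal/mol at M06-2X/def2-TZVP and 52.0 kcal/mol at ωB97M-V/def2-TZVP, differ by 2.5 kcal/mol; with the median added the sum reads 54.2 kcal/mol and misses by 2.2 kcal/mol: outside the allowance. The 86 steps counted include this step.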